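`Cl[Si:2]Cl.C[Si](C)(C)C[SiH3:9]`

On the left of the drawing, Si2 carries two chlorines and nothing else, with no hydrogen on it. In the other molecule, Si9 carries three hydrogens, one of them H9, and a methylene group that leads on to a silicon with three methyl groups. The reaction as drawn is `Cl[Si:2]Cl.C[Si](C)(C)C[SiH3:9]>>C[Si](C)(C)C[SiH2:9][SiH:2](Cl)Cl`.

The step drawn here, read from left to right, is an insertion of a silylene into the Si-H bond of a hydrosilane.

Reading the two sides against each other, Si2-Si9 forms, Si2-H9 forms and Si9-H9 breaks. Si2 goes from two bonds to four, and both chlorines stay on it.

Anyone planning this step wants one figure for its barrier, and several can be quoted for the same saddle point. How high does that point stand above the two separate molecules? Where does the height go when vibrations and heat terms are brought in? What does the choice of standard state do? Does the height move when other methods are applied to the same geometries?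

What follows is electronic energy at ωB97M-V/def2-TZVP on geometries from B3LYP-D3(BJ)/def2-SVP in the gas phase, with each barrier counted from the separated molecules, wherever nothing else is named.

The saddle point has a barrier that comes to 14.4 kcal/mol above the separated molecules, in electronic energy at ωB97M-V/def2-TZVP//B3LYP-D3(BJ)/def2-SVP in the gas phase.

With zero-point energy brought in, the step has a barrier that comes to 15.0 kcal/mol above the separated molecules, in electronic energy with zero-point energy at ωB97M-V/def2-TZVP//B3LYP-D3(BJ)/def2-SVP in the gas phase.

The enthalpy of activation is the difference in enthalpy between the saddle point and the starting molecules, the heat needed to reach the top at constant pressure. The step shows a barrier that comes to 14.4 kcal/mol above the separated molecules, in enthalpy at ωB97M-V/def2-TZVP//B3LYP-D3(BJ)/def2-SVP in the gas phase. Set beside the bare figure, the barrier, counted from the separated molecules, moves by 0.0 kcal/mol when enthalpy takes the place of electronic energy at B3LYP-D3(BJ)/def2-SVP in the gas phase: the two values count as about the same.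

Free energy comes next, and its plain form gives a barrier that comes to 28.1 kcal/mol above the separated molecules, in free energy (harmonic, 1 atm) at ωB97M-V/def2-TZVP//B3LYP-D3(BJ)/def2-SVP in the gas phase. A different handling of the low modes brings a barrier that comes to 28.6 kcal/mol above the separated molecules, in free energy (low modes after Grimme, 1 atm) at ωB97M-V/def2-TZVP//B3LYP-D3(BJ)/def2-SVP in the gas phase.

The standard state is the remaining choice. With harmonic modes, the other standard state gives a barrier that comes to 26.2 kcal/mol above the separated molecules, in free energy (harmonic, 1 M) at ωB97M-V/def2-TZVP//B3LYP-D3(BJ)/def2-SVP in the gas phase. Its counterpart with the other handling of the low modes is a barrier that comes to 26.7 kcal/mol above the separated molecules, in free energy (low modes after Grimme, 1 M) at ωB97M-V/def2-TZVP//B3LYP-D3(BJ)/def2-SVP in the gas phase.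

Now the geometries stay as they are and only the method changes.

With the saddle point and the minima on both sides kept as optimised at B3LYP-D3(BJ)/def2-SVP, the barrier in electronic energy above the separated molecules in the gas phase comes to 12.7 kcal/mol at B3LYP-D3(BJ)/def2-SVP, 13.5 kcal/mol at B3LYP-D3(BJ)/def2-TZVP, 13.8 kcal/mol at M06-2X/6-311+G(d,p), 13.0 kcal/mol at ωB97X-D/def2-SVP and 14.4 kcal/mol at ωB97M-V/def2-TZVP.

Taken one at a time, set against B3LYP-D3(BJ)/def2-SVP, B3LYP-D3(BJ)/def2-TZVP//B3LYP-D3(BJ)/def2-SVP moves the barrier, counted from the separated molecules, by 0.8 kcal/mol: the two values count as about the same; both barriers are in electronic energy in the gas phase. In the same way, set against B3LYP-D3(BJ)/def2-SVP, M06-2X/6-311+G(d,p)//B3LYP-D3(BJ)/def2-SVP raises the barrier, counted from the separated molecules, by 1.1 kcal/mol; both barriers are in electronic energy in the gas phase. For the remaining method, set against B3LYP-D3(BJ)/def2-SVP, ωB97X-D/def2-SVP//B3LYP-D3(BJ)/def2-SVP moves the barrier, counted from the separated molecules, by 0.3 kcal/mol: the two values count as about the same; both barriers are in electronic energy in the gas phase.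

The step leads to `C[Si](C)(C)C[SiH2:9][SiH:2](Cl)Cl`, with H9 and Si9 both on Si2.

The path has a -30.0 kcal/mol reaction energy between the minima at the two ends of the path, in electronic energy at ωB97M-V/def2-TZVP//B3LYP-D3(BJ)/def2-SVP in the gas phase.

It also shows a -30.5 kcal/mol reaction energy between the minima at the two ends of the path, in electronic energy at B3LYP-D3(BJ)/def2-SVP in the gas phase.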